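Start with the drawing: `O=CC[C:5]#[C:9][CH2:2][OH:1]>>O=CC[C:5](=[C:9]=[CH2:2])[OH:1]`. In the starting material, `O=CC[C:5]#[C:9][CH2:2][OH:1]`, the hydroxyl group with its oxygen O1 sits on the methylene carbon C2, C2 is bonded to the alkyne carbon C9, and the other alkyne carbon, C5, carries a methylene group that leads on to an aldehyde group. A carbon-oxygen bond forms, a carbon-oxygen bond breaks, a carbon-carbon single bond becomes a double bond and a carbon-carbon triple bond becomes a double bond: this step and the other members of its class, steps that start from one molecule, taken from two public data sets and computed anew, share this pattern of bonds. For the class it counts which bonds change and which of them share an atom, nothing else in the molecule; no member has more than 8 non-hydrogen atoms. The molecule is an unbranched chain of five carbons with an oxygen at each end: the aldehyde oxygen at one end, O1 at the other. C2 carries two hydrogens, O1 carries one, and C5 and C9 carry none. The aldehyde carbon stands two bonds away from C5. Four atoms react: O1, C2, C9 and C5. O1 forms a new bond to C5, and the O1-C2 bond breaks. C9-C5 drops from a triple to a double bond, and C2-C9 rises to a double bond. At the saddle point the reacting atoms form a ring of four atoms. The product, `[CH2:2]=[C:9]=[C:5]([OH:1])CC=O`, is an allene with C9 at its centre: C2 is now a bare methylene end, and C5 bears the hydroxyl group beside the methylene group that leads to the aldehyde. Both barriers are electronic energies in the gas phase, counted from the minimum at the reactant end of the path, on geometries from B3LYP-D3(BJ)/def2-SVP. The barrier of this step: 66.7 kcal/mol at B3LYP-D3(BJ)/def2-SVP; 66.5 kcal/mol at ωB97M-V/def2-TZVP; the move, -0.2 kcal/mol. In its class, 34 steps computed alike, the same change comes to +0.1 kcal/mol in the median and to between -0.8 kcal/mol and +3.0 kcal/mol in eight of ten: this step lies inside that span. In the median the class hardly moves, by +0.1 kcal/mol: what matters is the allowance; the barrier at ωB97M-V/def2-TZVP of a next step computed alike is estimated by its barrier at B3LYP-D3(BJ)/def2-SVP with the class's median added, give or take 2.9 kcal/mol: it held in eight of ten or more of these steps. Left as it stands, this step's 66.7 kcal/mol at B3LYP-D3(BJ)/def2-SVP lies 0.2 kcal/mol from its barrier at ωB97M-V/def2-TZVP; the class's median added gives a sum of 66.8 kcal/mol, 0.3 kcal/mol away: within the allowance; here the barrier at B3LYP-D3(BJ)/def2-SVP taken as it is lies nearer than the sum. This step belongs to the 34 steps counted.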